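Take the structures as drawn, and begin with the groups on the atoms that react: `CCC(=O)c1cn[c:8]([N:9]=[N+:1]=[N-:6])[n:3]c1>>CCC(=O)c1cn[c:8]2[n:9][n:1][n:6][n:3]2c1`. The step drawn here, read from left to right, is an azide-tetrazole ring closure. What do you have on the left? A pyrimidine ring, six-membered, with two ring nitrogens, and C8 is the carbon between them. C8 carries the azide group, a chain of three nitrogens: N9 is bonded to C8, N1 stands in the middle with a formal plus charge, and N6 is the end atom with a formal minus charge. Which atom lies next to that chain? N3, one of the two ring nitrogens, bonded directly to C8. The other ring nitrogen has no label and takes no part in the bond changes. Across the ring from C8, a ring carbon carries a propanoyl group, a ketone with an ethyl chain, and the two ring carbons on either side of it each bear one hydrogen. None of these hydrogens sits on a reacting atom.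

Now, which bonds change? One bond forms, N3-N6, and no bond breaks. C8-N9, a single bond in the azide as drawn, gains double-bond character. N1-N6, drawn as a double bond in the azide, has its order go down, and N9-N1 goes from double to aromatic as drawn. What is new on the right? A five-membered tetrazole ring made of C8, N9, N1, N6 and N3, fused to the six-membered ring, with C8 and N3 as the two atoms the rings share. N3 now bears three ring bonds, N6 is bonded to N1 and N3, and the formal charges on N1 and N6 are gone.

Both barriers are electronic energies in the gas phase, counted from the reactant at its lowest located minimum, on geometries from B3LYP-D3(BJ)/def2-SVP. From B3LYP/def2-SVP to B3LYP-D3(BJ)/def2-SVP this step's barrier goes from 27.0 kcal/mol to 26.0 kcal/mol: by -1.0 kcal/mol. Its class, 355 steps computed alike, has a median of -0.6 kcal/mol for that change, with eight of ten from -1.0 kcal/mol to -0.5 kcal/mol: this step lies at the lower edge of that span. For a next step of this class computed alike: add the class's median to the barrier at B3LYP/def2-SVP and allow for 0.4 kcal/mol: so near the sum came to the barrier at B3LYP-D3(BJ)/def2-SVP in eight of ten or more of these steps. Held against this step: the sum, 26.4 kcal/mol, lies 0.4 kcal/mol from the barrier at B3LYP-D3(BJ)/def2-SVP, 26.0 kcal/mol: inside the allowance.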